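Student: How far does the barrier of this ring closure differ from one level of theory to another?

Tutor: Let us start with the drawing: `[H]/[O+]=[CH:6]/[NH:1]/[CH:3]=C(/[O-])C[CH3:5]>>O=C1C[CH2:5][CH:6](O)[NH:1][CH2:3]1`. C6 carries a doubly bonded oxygen that has a hydrogen on it and a formal positive charge, and C6 is also bonded to N1. On the other side of N1 stands C3, doubly bonded to a carbon that bears a negatively charged oxygen. From that carbon a two-carbon chain runs out to the methyl carbon C5, which holds H5.

Now compare the two sides. C6-C5 is a new bond, C3-H5 is a new bond, and C5-H5 is lost. The drawn product is a six-membered ring that contains the nitrogen.

The saddle point of this step and the minima on both sides were optimised at B3LYP-D3(BJ)/def2-SVP. Every other level is a single point on those structures. Energies are given in electronic energy at B3LYP-D3(BJ)/def2-SVP in the gas phase, unless something else is named, and a barrier is counted from the minimum at the reactant end of the path.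

What does going to B3LYP/def2-SVP do to the barrier, and what does going to ωB97M-V/def2-TZVP do? The first of these is the geometry's own level with the dispersion term left out. Here the calculation finds that at B3LYP-D3(BJ)/def2-SVP, in electronic energy, the D3(BJ) dispersion term lowers the barrier, counted from the minimum at the reactant end of the path, by 1.3 kcal/mol. The second has a different functional and a different basis set. On the computed structures, set against B3LYP-D3(BJ)/def2-SVP, ωB97M-V/def2-TZVP//B3LYP-D3(BJ)/def2-SVP lowers the barrier, counted from the minimum at the reactant end of the path, by 1.7 kcal/mol, both in electronic energy in the gas phase.

And how high is the barrier itself at each level? In the calculation, with the saddle point and the minima on both sides kept as optimised at B3LYP-D3(BJ)/def2-SVP, the barrier in electronic energy above the minimum at the reactant end of the path in the gas phase comes to 47.9 kcal/mol at B3LYP-D3(BJ)/def2-SVP, 49.2 kcal/mol at B3LYP/def2-SVP and 46.2 kcal/mol at ωB97M-V/def2-TZVP.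

Now take the two ends of the path, in the same order of levels. The calculation gives a reaction energy in electronic energy between the minima at the two ends of the path at B3LYP-D3(BJ)/def2-SVP in the gas phase that comes to -35.2 kcal/mol. Next comes a reaction energy in electronic energy between the minima at the two ends of the path at B3LYP/def2-SVP//B3LYP-D3(BJ)/def2-SVP in the gas phase that comes to -34.0 kcal/mol. The third level of the set yields a reaction energy in electronic energy between the minima at the two ends of the path at ωB97M-V/def2-TZVP//B3LYP-D3(BJ)/def2-SVP in the gas phase that comes to -45.8 kcal/mol.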